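Student: When somebody quotes "the barrier" of this cycloaddition, which number is meant?

Tutor: Look at the drawn molecules to begin with. In `CC(=O)[N-:3][N+:4](C)=[CH2:6]` the positive N4 carries a methyl group and is joined to the methylene carbon C6 and to the negative N3, which bears an acetyl group. In `COC(=O)O[CH:9]=[CH2:2]` the alkene carbon C9 carries the oxygen of a methyl carbonate group, and C2 is a plain methylene end. C6-C9 forms and N3-C2 forms, which gives the ring of `COC(=O)O[C@H]1CN(C)N(C(C)=O)C1`. That ring has five members as drawn.

The forecaster reasoned that joining C6 to the oxygen-bearing C9 would leave the polar pairing of the two partners partly unused. It reasoned that the barrier should therefore lie in the middle of the range for cycloadditions of this sort. For the reaction energy it expected a clear release from two new single bonds, and it thought that the acetyl group would steady the dipole and trim that release.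

Now a convention is needed: the level is ωB97M-V/def2-TZVP//B3LYP-D3(BJ)/def2-SVP in the gas phase and the energies are given in electronic energy, unless something else is named; a barrier is counted from the separated molecules. With it, the saddle point stands at a barrier of 12.9 kcal/mol in electronic energy above the separated molecules at ωB97M-V/def2-TZVP//B3LYP-D3(BJ)/def2-SVP in the gas phase. The blind forecast of 19.0 kcal/mol for the barrier in electronic energy above the separated molecules at ωB97M-V/def2-TZVP//B3LYP-D3(BJ)/def2-SVP in the gas phase came out 6.1 kcal/mol too high. On the energy of the whole step: the blind forecast of -32.0 kcal/mol for the reaction energy in electronic energy between the separate, relaxed molecules of the two sides at ωB97M-V/def2-TZVP//B3LYP-D3(BJ)/def2-SVP in the gas phase came out 18.8 kcal/mol too high.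

Next comes the kind of energy. With the vibrations in their ground state included, going from electronic energy to electronic energy with zero-point energy at B3LYP-D3(BJ)/def2-SVP in the gas phase raises the barrier, counted from the separated molecules, by 1.2 kcal/mol. The enthalpy of activation is the difference in heat content between the saddle point and the starting point, thermal energy included. For this step, going from electronic energy to enthalpy at B3LYP-D3(BJ)/def2-SVP in the gas phase moves the barrier, counted from the separated molecules, by 0.7 kcal/mol, which counts as about the same. Moving on to free energy, with the low modes treated and the standard state changed, the calculation arrives at a barrier of 26.3 kcal/mol in free energy (low modes after Grimme, 1 M) above the separated molecules at ωB97M-V/def2-TZVP//B3LYP-D3(BJ)/def2-SVP in the gas phase.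

The remaining question is where the count starts. The two partners can form a complex ahead of the saddle point, and from that zero the same saddle point shows a barrier of 13.9 kcal/mol in electronic energy above the complex of the two partners at ωB97M-V/def2-TZVP//B3LYP-D3(BJ)/def2-SVP in the gas phase. This step's numbers are for its exo transition state.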